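`C[NH:7][C@H:5](C#N)[CH2:2]O`

Two bonds carry this step. N7-C2 forms and C5-C2 breaks, and nothing else in the skeleton is redrawn. In the reactant `C[NH:7][C@H:5](C#N)[CH2:2]O` the carbon C5 bears the cyano group, the amine nitrogen N7 and the hydroxymethyl carbon C2. In the product `C[NH+:7]([CH2:2]O)[CH-:5]C#N` that hydroxymethyl group stands on N7. The nitrogen now has four substituents and a formal positive charge, while C5, left with the cyano group, one hydrogen and N7, is drawn with a formal negative charge. The step is thus a shift of C2 from carbon to the neighbouring nitrogen, and it turns a neutral amino nitrile into a species with separated formal charges on adjacent atoms.

The saddle point and the minima on both sides of it were optimised at B3LYP-D3(BJ)/def2-SVP; the remaining levels enter as single points on those structures. What this case can show is limited to these four levels and this one saddle point. Two questions are open. How high is the barrier at each level? By how much does each differ from the value at the level of the geometries?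

A convention is needed to begin with: what follows is electronic energy at B3LYP-D3(BJ)/def2-SVP in the gas phase wherever nothing else is named, with each barrier counted from the minimum at the reactant end of the path. For the shift of C2, the optimisation yields a barrier of 89.2 kcal/mol in electronic energy above the minimum at the reactant end of the path at B3LYP-D3(BJ)/def2-SVP in the gas phase. With the dispersion term left out, the result is a barrier of 89.2 kcal/mol in electronic energy above the minimum at the reactant end of the path at B3LYP/def2-SVP//B3LYP-D3(BJ)/def2-SVP in the gas phase. The next level on the same structures gives a barrier of 95.1 kcal/mol in electronic energy above the minimum at the reactant end of the path at M06-2X/def2-TZVP//B3LYP-D3(BJ)/def2-SVP in the gas phase. The fourth level returns a barrier of 94.9 kcal/mol in electronic energy above the minimum at the reactant end of the path at ωB97M-V/def2-TZVP//B3LYP-D3(BJ)/def2-SVP in the gas phase.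

The reaction energies are taken in the same order of levels. Between the neutral reactant and the charge-separated product the calculation finds a reaction energy of 45.5 kcal/mol in electronic energy between the minima at the two ends of the path at B3LYP-D3(BJ)/def2-SVP in the gas phase. The companion value is a reaction energy of 46.0 kcal/mol in electronic energy between the minima at the two ends of the path at B3LYP/def2-SVP//B3LYP-D3(BJ)/def2-SVP in the gas phase. Then come a reaction energy of 44.3 kcal/mol in electronic energy between the minima at the two ends of the path at M06-2X/def2-TZVP//B3LYP-D3(BJ)/def2-SVP in the gas phase and a reaction energy of 45.4 kcal/mol in electronic energy between the minima at the two ends of the path at ωB97M-V/def2-TZVP//B3LYP-D3(BJ)/def2-SVP in the gas phase.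

There remain the shifts of the barrier against the level of the geometries. As for the dispersion correction, at B3LYP-D3(BJ)/def2-SVP, in electronic energy, the D3(BJ) dispersion term moves the barrier, counted from the minimum at the reactant end of the path, by 0.1 kcal/mol, which counts as about the same. For the third level, in electronic energy in the gas phase, the change from B3LYP-D3(BJ)/def2-SVP to M06-2X/def2-TZVP//B3LYP-D3(BJ)/def2-SVP raises the barrier, counted from the minimum at the reactant end of the path, by 5.9 kcal/mol. For the fourth, in electronic energy in the gas phase, the change from B3LYP-D3(BJ)/def2-SVP to ωB97M-V/def2-TZVP//B3LYP-D3(BJ)/def2-SVP raises the barrier, counted from the minimum at the reactant end of the path, by 5.6 kcal/mol.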